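`C[C:7](=[O:8])[C:3](C(F)(F)F)=[C:2]=[O:5].C[C:1](C(F)(F)F)=[O:4]`

The ketene carbon C2 carries O5 and is joined to C3. C3 bears a trifluoromethyl group and is joined to C7, the carbonyl carbon of an acetyl group whose oxygen is O8. In the ketone, C1 bears a methyl group and a trifluoromethyl group, and O4 is its carbonyl oxygen. The reaction as drawn is `C[C:7](=[O:8])[C:3](C(F)(F)F)=[C:2]=[O:5].C[C:1](C(F)(F)F)=[O:4]>>C[C:7]1=[C:3](C(F)(F)F)[C:2](=[O:5])[O:4][C@:1](C)(C(F)(F)F)[O:8]1`.

As drawn, from left to right, this step is a [4+2] cycloaddition of an alpha-oxoketene with a carbonyl compound to a 1,3-dioxin-4-one.

Two bonds form: O8-C1 and C2-O4. C7-C3 rises to a double bond. O8-C7 drops to a single bond, C3-C2 drops to a single bond and C1-O4 drops to a single bond. Bond orders are Wiberg bond orders in the IAO basis.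

The forecaster reasoned that O8-C1 and C2-O4 would not form in step. It argued that C2 should be the most electrophilic site in either partner, so O4 should begin to bond there with little resistance. It thought that O8-C1 should lag, since C1 would be pyramidalizing as O8 reached it. It concluded that C2-O4 would be advanced at the transition state and that O8-C1 would still be long. It expected the closing of O8-C1 to come after the saddle, so the path should run in two stages. The forecaster judged the transition state central because the first bond would be partly formed while the second would have barely begun. The forecaster reasoned that the ketene should be reactive toward carbonyl partners and that the ketone should be a reluctant donor. Both should bear on the barrier above the complex.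

Now the path. The level is B3LYP-D3(BJ)/def2-SVP in the gas phase and the energies are given in electronic energy, unless something else is named; a barrier is counted from the complex of the two partners. Take O8-C1 and C2-O4: at 2% of the stretch of the path in which the bonds change the electronic energy at B3LYP-D3(BJ)/def2-SVP in the gas phase is 4.5 kcal/mol above the complex of the two partners, with O8-C1 at 2.35 Å (bond order 0.07), C2-O4 at 2.45 Å (0.05).

Where does the transition state lie? The transition state lies at 41% of the stretch of the path in which the bonds change. The blind forecast that the transition state would be central does not hold: judged by how far the bond changes have come, the transition state is early.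

How high is this saddle? The calculation yields a barrier of 7.0 kcal/mol in electronic energy above the complex of the two partners at B3LYP-D3(BJ)/def2-SVP in the gas phase. Beside it stands a barrier of 10.7 kcal/mol in electronic energy above the complex of the two partners at ωB97M-V/def2-TZVP//B3LYP-D3(BJ)/def2-SVP in the gas phase. On the height, the blind forecast of 17.0 kcal/mol for the barrier in electronic energy above the complex of the two partners at B3LYP-D3(BJ)/def2-SVP in the gas phase lies 10.0 kcal/mol over the calculated value.

Do O8-C1 and C2-O4 change one after the other, or side by side? The blind forecast that C2-O4 would change before O8-C1 along the path does not hold: along the path O8-C1 and C2-O4 change together. C2-O4 and O8-C1 are about equally far along at the transition state.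

What of the shape of the whole climb and descent? The blind forecast that the path would run in two stages does not hold: the path has a single stage.

Follow O8-C1 and C2-O4 onward: at 97% of the stretch of the path in which the bonds change the electronic energy at B3LYP-D3(BJ)/def2-SVP in the gas phase is 17.1 kcal/mol below the complex of the two partners, with O8-C1 at 1.45 Å (bond order 0.87), C2-O4 at 1.42 Å (0.90). At 97% of that stretch the path is not yet at its end: the energy there lies 5.3 kcal/mol above the minimum at the product end of the path. The calculation gives a reaction energy of -22.4 kcal/mol in electronic energy between the minima at the two ends of the path at B3LYP-D3(BJ)/def2-SVP in the gas phase.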